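`FC(F)(F)c1ccc(/[CH:5]=[CH:2]/[CH2:6][SiH3:7])cc1>>FC(F)(F)c1ccc([C@@H:5]([CH:2]=[CH2:6])[SiH3:7])cc1`

`FC(F)(F)O/[CH:5]=[CH:2]/[CH2:6][SiH3:7]>>FC(F)(F)O[C@H:5]([CH:2]=[CH2:6])[SiH3:7]`

The two reactions shown share their class: either one, taken from left to right as drawn, is a 1,3-silyl shift of an allylsilane.

Both reactions share the four atoms that change their bonds: the carbon chain C5, C2, C6 and the silicon atom Si7. In the 4-(trifluoromethyl)phenyl member and in the trifluoromethoxy member alike, the left-hand side is an allylsilane with Si7 on the methylene carbon C6 and the alkene between C5 and C2, and the right-hand side is its isomer with Si7 on C5 and a terminal vinyl group made of C2 and C6. Between the two sides the Si7-C5 bond forms and the Si7-C6 bond breaks, C2-C5 drops to a single bond, and C6-C2 rises to a double bond. The right-hand side has a stereocentre at C5, which bears hydrogen, Si7, C2 and the changed group. The one group that is changed sits directly on C5, an atom whose bonds change, on both sides of each reaction. In the 4-(trifluoromethyl)phenyl member it is an aryl ring joined to C5 through a ring carbon, with its trifluoromethyl group further off at the para position. In the trifluoromethoxy member it is joined to C5 through its oxygen atom, and its three fluorine atoms stand on the carbon beyond that oxygen.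

Right-hand side less left-hand side, taken between the reactant and the product, each at its lowest located minimum: that is either member's reaction energy; reaction energies are ranked with their signs, the more negative being the lower, and not ranked at 1.0 kcal/mol or less apart; the same structures, optimised at B3LYP-D3(BJ)/def2-SVP, are used for both kinds of energy, and the harmonic frequencies come from that level; the level B3LYP-D3(BJ)/def2-SVP and the gas phase are common to the four reaction energies; the zero-point-corrected energy of a molecule is its electronic energy together with what its harmonic vibrations hold at absolute zero.

The reaction energies in electronic energy are 6.5 kcal/mol (the 4-(trifluoromethyl)phenyl member) and 5.3 kcal/mol (the trifluoromethoxy member); the trifluoromethoxy member's reaction energy is the lower of the two, by 1.2 kcal/mol.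

In the zero-point-corrected energy, 6.3 kcal/mol is computed as the reaction energy of the 4-(trifluoromethyl)phenyl member, 5.2 kcal/mol as that of the trifluoromethoxy member, so that the trifluoromethoxy member lies 1.1 kcal/mol lower.

The difference, the trifluoromethoxy member's reaction energy less the 4-(trifluoromethyl)phenyl member's, is itself a reaction energy: that of a formal exchange, the trifluoromethoxy member's reaction run forwards and the 4-(trifluoromethyl)phenyl member's run backwards.

From electronic energy to the zero-point-corrected energy, -0.2 kcal/mol is the shift of the 4-(trifluoromethyl)phenyl member's reaction energy and -0.1 kcal/mol that of the trifluoromethoxy member's; that takes the difference from -1.2 kcal/mol to -1.1 kcal/mol: a change of 0.1 kcal/mol.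

In this class, where 241 pairs of 183 reactions are counted, a reaction energy shifts by 0.2 kcal/mol in the median, a difference by 0.2 kcal/mol (sizes only); eight in ten differences change by 0.3 kcal/mol at most; of 133 pairs with a lower member in electronic energy, that member is still the lower in the zero-point-corrected energy in 120, the other one in none, and the call is too close in 13; this pair was itself counted.

If the pair is a new one of this class, estimate the difference in the zero-point-corrected energy by the one in electronic energy; eight times out of ten the two lie within 0.3 kcal/mol; in 120 of the 133 ranked pairs the lower member stays the same; in this class one reaction energy alone shifts no more than a difference changes: 0.2 kcal/mol against 0.2 kcal/mol in the median; the 0.3 kcal/mol reflects how the differences scatter, not how accurate the harmonic treatment is.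

For this pair the rule is off by 0.1 kcal/mol, a miss within the 0.3 kcal/mol that covers eight pairs in ten; the trifluoromethoxy member stays the lower member, in electronic energy and in the zero-point-corrected energy.

How often such an estimate holds was counted on some computed cases of the class; for further cases it may hold less often.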